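The bonds to be made and broken are read from the labelled reaction `Brc1ccc([C:8]([CH:7]=[C:2]=[O:1])=[O:4])cc1.FC(F)(F)[CH:3]=[O:9]>>FC(F)(F)[C@@H:3]1[O:4][C:8](c2ccc(Br)cc2)=[CH:7][C:2](=[O:1])[O:9]1`. The step drawn here, read from left to right, is a [4+2] cycloaddition of an alpha-oxoketene with a carbonyl compound to a 1,3-dioxin-4-one. Two bonds are new on the product side, O4-C3 and C2-O9, and each joins an atom of one reactant to an atom of the other. O4 and C2 come from the alpha-oxoketene `[O:1]=[C:2]=[CH:7][C:8](=[O:4])c1ccc(Br)cc1`, where O4 is the oxygen of the ketone carbonyl at C8 and C2 is the central carbon of the ketene unit. C3 and O9 come from the aldehyde `[O:9]=[CH:3]C(F)(F)F`, where they are the carbonyl carbon and the carbonyl oxygen. No link between two atoms breaks in the drawing; what is gone are three double bonds. O4-C8 drops to a single bond, C7-C2 drops to a single bond, and C3-O9 drops to a single bond. C8-C7 rises to a double bond. The product `[O:1]=[C:2]1[CH:7]=[C:8](c2ccc(Br)cc2)[O:4][C@@H:3](C(F)(F)F)[O:9]1` is a single molecule with a six-membered ring that holds four carbon atoms and two oxygen atoms. At the reacting atoms, C8 carries a para-bromophenyl group and C7 a hydrogen atom, while C3 carries a trifluoromethyl group and a hydrogen atom. In the product, C3 is an acetal carbon and a stereocentre, drawn with one configuration. C2 is the carbonyl carbon of a cyclic ester with O9 as its ester oxygen, and O4 is an enol ether oxygen on C8. The geometries, the harmonic frequencies and the energies all come from one level, B3LYP-D3(BJ)/def2-SVP in the gas phase; throughout this class two molecules become one; a reaction energy here is the product side's energy less the reactant side's, taken between the separate, relaxed molecules of the two sides. In electronic energy the reaction energy is -36.2 kcal/mol, with zero-point energy -31.3 kcal/mol: this step's correction comes to +4.9 kcal/mol. Joining two molecules into one turns part of their free motion into vibrations; each vibration holds zero-point energy even at absolute zero, and the product side carries more of that energy. Class aside, over 22,029 computed steps in which two molecules become one, none larger than 28 non-hydrogen atoms, the correction has a median of +4.5 kcal/mol, and four in five lie between +3.4 kcal/mol and +5.6 kcal/mol; for a step whose class is not counted, that gives: electronic reaction energy plus 4.5 kcal/mol, margin 1.1 kcal/mol. That count is mostly of cycloadditions, though, and a whole class of any kind can lie outside its margin. Narrowed to this class (473 counted steps) the median correction is +5.1 kcal/mol and four in five fall between +4.4 kcal/mol and +6.4 kcal/mol; this step lies inside that range. The class's rule gives a further step's reaction energy with zero-point energy as its electronic reaction energy plus 5.1 kcal/mol, give or take 1.3 kcal/mol, that range's farthest reach from its median; a margin here is on the correction alone, not on the reaction energy's own accuracy. Worked on this step, the rule by the count of molecules gives -31.7 kcal/mol; computed: -31.3 kcal/mol; 0.4 kcal/mol apart, inside the count's margin of 1.1 kcal/mol. With the class's median instead, -36.2 kcal/mol plus 5.1 kcal/mol makes -31.1 kcal/mol, 0.2 kcal/mol away from the computed -31.3 kcal/mol, inside the class's margin of 1.3 kcal/mol; of the two the class's rule lands nearer.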